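`C[C:1]#[N+:5][O-:2].CN(C)C(=O)[C:8]#[N:7]`

The ring of atoms in which the bonds change has five members, C1, N5, O2, C8 and N7, and on the left of the reaction these atoms are spread over two molecules: `C[C:1]#[N+:5][O-:2].CN(C)C(=O)[C:8]#[N:7]>>CN(C)C(=O)[c:8]1[o:2][n:5][c:1](C)[n:7]1`. As drawn, from left to right, this step is a 1,3-dipolar cycloaddition of a nitrile oxide to a cyano group. One molecule is acetonitrile oxide, `C[C:1]#[N+:5][O-:2]`, a three-atom unit of C1, N5 and O2 with a triple bond between C1 and N5, a formal positive charge on N5 and a formal negative charge on O2. C1 bears a methyl group. The other molecule is `CN(C)C(=O)[C:8]#[N:7]`, in which C8 and N7 form the cyano group and C8 bears the carbonyl carbon of a dimethylamide group. The product, `C[c:1]1[n:5][o:2][c:8](C(=O)N(C)C)[n:7]1`, is an oxadiazole, a neutral five-membered ring with one oxygen and two nitrogens, and it contains every atom of the two reactants. Two bonds form. C1-N7 is a new bond from the methyl-bearing carbon to the cyano nitrogen. O2-C8 is a new bond from the oxygen of the nitrile oxide to the amide-bearing cyano carbon. C1-N5 is a triple bond on the reactant side and a double bond in a drawing of the product with localised bonds. N7-C8 is likewise triple on the reactant side and double in that drawing. The formal charges on N5 and O2 are gone on the product side. Geometries, harmonic frequencies and energies are all computed at B3LYP-D3(BJ)/def2-SVP in the gas phase; in this class two molecules become one; both reaction energies are taken between the separate, relaxed molecules of the two sides, the reactant side's energy being taken off the product side's. This step's reaction energy is -54.3 kcal/mol in electronic energy and -50.0 kcal/mol with zero-point energy: a correction of +4.3 kcal/mol. Zero-point energy is what vibrations hold even at absolute zero; one molecule made from two has more vibrations than the two had together. Across all classes, over 22,029 computed steps in which two molecules become one (none larger than 28 non-hydrogen atoms), the corrections centre on a median of +4.5 kcal/mol, with four in five between +3.4 kcal/mol and +5.6 kcal/mol; a step of an unknown class can go by this: add 4.5 kcal/mol to its electronic reaction energy, give or take 1.1 kcal/mol. That margin comes from the classes counted, most of them cycloadditions, and holds less often outside them. In this class by itself 66 steps are counted: a median correction of +4.1 kcal/mol, with four in five from +3.7 kcal/mol to +5.3 kcal/mol; this step lies inside that range. The class's rule gives a further step's reaction energy with zero-point energy as its electronic reaction energy plus 4.1 kcal/mol, give or take 1.2 kcal/mol, as far as that range reaches from the median; the two margins come from how far the corrections scatter; the error of the level itself is in neither. Here the rule by the count of molecules yields -49.8 kcal/mol and the calculation -50.0 kcal/mol: a gap of 0.2 kcal/mol, inside that rule's margin of 1.1 kcal/mol. By the class's rule the estimate is -54.3 kcal/mol plus 4.1 kcal/mol, or -50.2 kcal/mol: a gap of 0.2 kcal/mol to the computed -50.0 kcal/mol, inside that rule's margin of 1.2 kcal/mol; the two estimates are equally close.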